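How high is the barrier of this step, and which number should I quote for it?

Let us read the groups off the drawing: `c1ccc([CH:9]=[N+:7]=[N-:8])cc1.C/[CH:2]=[CH:4]\C=O>>C[C@@H:2]1[N:8]=[N:7][C@@H:9](c2ccccc2)[C@@H:4]1C=O`. The phenyl ring sits on C9, the carbon of the chain C9, N7, N8. C4 carries the aldehyde group, C2 carries a methyl group, and these two carbons share the double bond. Two bonds form, C9-C4 and N8-C2. C9-N7 drops to a single bond. C4-C2 drops to a single bond. The product has a five-membered ring of C2, N8, N7, C9 and C4.

As drawn, from left to right, this step is a 1,3-dipolar cycloaddition of a diazo compound to an alkene.

Now take the view from the structures alone. The forecaster reasoned that the aldehyde group drew density out of the double bond, but mistook C4 for the most electrophilic site, which in this double bond is the far carbon, C2. It reasoned that C9 held the highest filled-orbital coefficient of the dipole and that the phenyl ring enriched it further, though the latter is probably mistaken, as the ring tends to spread density away from C9. That polarization, as the forecaster pictured it, should bring the barrier down against an unactivated alkene. The forecaster reasoned that the diazo compound stored energy in its cumulated dipole. Turning two pi bonds into two sigma bonds should be strongly favorable. The lost phenyl conjugation at C9 and the closing of the ring should take back less than that gain.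

We need a convention before any energy. Here the level is ωB97M-V/def2-TZVP//B3LYP-D3(BJ)/def2-SVP in the gas phase, energies are told in electronic energy and a barrier is measured from the separated molecules, save where something else is named. The saddle point lies at a barrier of 12.4 kcal/mol in electronic energy above the separated molecules at ωB97M-V/def2-TZVP//B3LYP-D3(BJ)/def2-SVP in the gas phase. The blind forecast of 12.0 kcal/mol for the barrier in electronic energy above the separated molecules at ωB97M-V/def2-TZVP//B3LYP-D3(BJ)/def2-SVP in the gas phase lies 0.4 kcal/mol under the calculated value and counts as a hit.

That is one number for one saddle point, and other kinds of energy describe the same point. The first correction brings a barrier of 13.9 kcal/mol in electronic energy with zero-point energy above the separated molecules at ωB97M-V/def2-TZVP//B3LYP-D3(BJ)/def2-SVP in the gas phase. The enthalpy of activation is the heat content of the saddle point minus that of the starting molecules, with zero-point and thermal energy included. For this step the calculation has a barrier of 13.3 kcal/mol in enthalpy above the separated molecules at ωB97M-V/def2-TZVP//B3LYP-D3(BJ)/def2-SVP in the gas phase. The next stop is a barrier of 26.8 kcal/mol in free energy (harmonic, 1 atm) above the separated molecules at ωB97M-V/def2-TZVP//B3LYP-D3(BJ)/def2-SVP in the gas phase. The treatment of the low modes is a further choice, and it leads to a barrier of 27.6 kcal/mol in free energy (low modes after Grimme, 1 atm) above the separated molecules at ωB97M-V/def2-TZVP//B3LYP-D3(BJ)/def2-SVP in the gas phase. A change of standard state gives a barrier of 24.9 kcal/mol in free energy (harmonic, 1 M) above the separated molecules at ωB97M-V/def2-TZVP//B3LYP-D3(BJ)/def2-SVP in the gas phase. The same change on the low-mode count gives a barrier of 25.7 kcal/mol in free energy (low modes after Grimme, 1 M) above the separated molecules at ωB97M-V/def2-TZVP//B3LYP-D3(BJ)/def2-SVP in the gas phase.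

Everything so far has counted from the separated molecules. The reactant end of the path is a minimum of its own, the complex of the two partners. Counted from it, the saddle point stands at a barrier of 19.2 kcal/mol in electronic energy above the complex of the two partners at ωB97M-V/def2-TZVP//B3LYP-D3(BJ)/def2-SVP in the gas phase. The matching count for the free energy stands at a barrier of 22.6 kcal/mol in free energy (harmonic, 1 atm) above the complex of the two partners at ωB97M-V/def2-TZVP//B3LYP-D3(BJ)/def2-SVP in the gas phase.

How far apart do the two zeros lie? Counted from the complex of the two partners the barrier in electronic energy at B3LYP-D3(BJ)/def2-SVP in the gas phase is 7.4 kcal/mol higher than counted from the separated molecules. One caution: in a basis of this size each partner borrows the other's basis functions once the two are close, which lowers the complex and the transition state by a few kcal/mol against the separated molecules (basis-set superposition).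

The step ends in a reaction energy of -27.3 kcal/mol in electronic energy between the minima at the two ends of the path at ωB97M-V/def2-TZVP//B3LYP-D3(BJ)/def2-SVP in the gas phase. The same path shows a reaction energy of -17.4 kcal/mol in electronic energy between the minima at the two ends of the path at B3LYP-D3(BJ)/def2-SVP in the gas phase. The calculation also has a reaction energy of -35.3 kcal/mol in electronic energy between the separate, relaxed molecules of the two sides at ωB97M-V/def2-TZVP//B3LYP-D3(BJ)/def2-SVP in the gas phase. The blind forecast of -40.0 kcal/mol for the reaction energy in electronic energy between the separate, relaxed molecules of the two sides at ωB97M-V/def2-TZVP//B3LYP-D3(BJ)/def2-SVP in the gas phase lies 4.7 kcal/mol under the calculated value.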